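Bonds to make in `C[C:9]#[C:3]C.C[B:7](C)[Br:4]>>C/[C:9](=[C:3](\C)[Br:4])[B:7](C)C`: C9-B7 and C3-Br4; the one to break is B7-Br4. The step drawn here, read from left to right, is a haloboration of an alkyne, boron and the halogen adding to one side over four centres. In the alkyne, C9 and C3 are the triple-bonded carbons, and each carries a methyl group and nothing else. The other partner is bromodimethylborane, a neutral three-coordinate boron: B7 carries two methyl groups and Br4, and Br4 is bonded to B7 alone. Both molecules are open-chain, with no ring anywhere in the drawing and no charge. The product is one molecule: C9-C3 drops to a double bond, C9 now bears B7 and its methyl group, and C3 bears Br4 and its methyl group, with B7 and Br4 drawn cis across that double bond. Gas phase, electronic energies, barriers from the separated molecules; the geometries come from B3LYP-D3(BJ)/def2-SVP. At B3LYP/def2-SVP this step's barrier is 17.9 kcal/mol, at B3LYP-D3(BJ)/def2-SVP 9.4 kcal/mol: a move by -8.5 kcal/mol. The class's own record, 53 steps computed alike: a median move of -8.0 kcal/mol, eight of ten from -10.4 kcal/mol to -6.1 kcal/mol: this step lies inside that span. An estimate for a next step of the class computed alike: its barrier at B3LYP/def2-SVP and the class's median on top, 2.4 kcal/mol either way, for the barrier at B3LYP-D3(BJ)/def2-SVP; eight of ten or more of the counted steps bear that out. Left as it stands, this step's 17.9 kcal/mol at B3LYP/def2-SVP lies 8.5 kcal/mol from its barrier at B3LYP-D3(BJ)/def2-SVP; the class's median added gives a sum of 9.9 kcal/mol, 0.5 kcal/mol away: within the allowance. This step belongs to the 53 steps counted.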